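In `O=[c:9]1[o:4][c:1](-c2ccc(-c3ccccn3)cc2)[n:2][s:5]1` the five-membered ring holds C1, N2, S5, C9 and O4. C1 carries a benzene ring, and a pyridyl group stands at the para position of that ring. C9 is bonded to O4 and S5 and carries the exocyclic carbonyl oxygen. N2 links C1 to S5. Two bonds break, C1-O4 and S5-C9, and C9-O4 rises to a double bond while C1-N2 rises to a triple bond. The products are carbon dioxide, `O=C=O`, and `[S-:5][N+:2]#[C:1]c1ccc(-c2ccccn2)cc1`, where N2 bears a positive formal charge and S5 a negative one.

From the structures one would expect the formation of carbon dioxide to supply the driving force. The forecaster reasoned that a high-energy dipole with charges on nitrogen and sulfur would work against that gain. The biaryl group was expected to lower both the barrier and the reaction energy by spreading the developing charge. The forecaster judged that breaking two bonds in one step should need the energy usual for the thermal opening of such rings. It expected carbon dioxide to pay for only part of the lost ring and the new dipole, with the products lying above the reactant.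

For the numbers that follow, energies are given in electronic energy at ωB97M-V/def2-TZVP//B3LYP-D3(BJ)/def2-SVP in the gas phase, unless something else is named, and a barrier is counted from the reactant at its lowest located minimum. This step has a barrier in electronic energy above the reactant at its lowest located minimum at ωB97M-V/def2-TZVP//B3LYP-D3(BJ)/def2-SVP in the gas phase that comes to 41.0 kcal/mol. The blind forecast of 33.0 kcal/mol for the barrier in electronic energy above the reactant at its lowest located minimum at ωB97M-V/def2-TZVP//B3LYP-D3(BJ)/def2-SVP in the gas phase lies 8.0 kcal/mol under the calculated value. The separated products come with a 21.7 kcal/mol reaction energy in electronic energy between the separate, relaxed molecules of the two sides at ωB97M-V/def2-TZVP//B3LYP-D3(BJ)/def2-SVP in the gas phase. The blind forecast of 8.0 kcal/mol for the reaction energy in electronic energy between the separate, relaxed molecules of the two sides at ωB97M-V/def2-TZVP//B3LYP-D3(BJ)/def2-SVP in the gas phase lies 13.7 kcal/mol under the calculated value.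

The same saddle point can be quoted in other kinds of energy. Zero-point energy is the vibrational energy that a molecule keeps even in its lowest vibrational state. With this term included, the step has a barrier in electronic energy with zero-point energy above the reactant at its lowest located minimum at ωB97M-V/def2-TZVP//B3LYP-D3(BJ)/def2-SVP in the gas phase that comes to 39.0 kcal/mol. The next kind of energy brings a barrier in enthalpy above the reactant at its lowest located minimum at ωB97M-V/def2-TZVP//B3LYP-D3(BJ)/def2-SVP in the gas phase that comes to 39.5 kcal/mol. Thermal terms then give a barrier in free energy (harmonic, 1 atm) above the reactant at its lowest located minimum at ωB97M-V/def2-TZVP//B3LYP-D3(BJ)/def2-SVP in the gas phase that comes to 37.8 kcal/mol. The treatment of the low modes enters with a barrier in free energy (low modes after Grimme, 1 atm) above the reactant at its lowest located minimum at ωB97M-V/def2-TZVP//B3LYP-D3(BJ)/def2-SVP in the gas phase that comes to 38.2 kcal/mol. The standard state comes in last, with a barrier in free energy (harmonic, 1 M) above the reactant at its lowest located minimum at ωB97M-V/def2-TZVP//B3LYP-D3(BJ)/def2-SVP in the gas phase that comes to 37.8 kcal/mol and a barrier in free energy (low modes after Grimme, 1 M) above the reactant at its lowest located minimum at ωB97M-V/def2-TZVP//B3LYP-D3(BJ)/def2-SVP in the gas phase that comes to 38.2 kcal/mol.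

The count also has a starting point of its own. From the minimum at the reactant end of the path, the calculation returns a barrier in electronic energy above the minimum at the reactant end of the path at ωB97M-V/def2-TZVP//B3LYP-D3(BJ)/def2-SVP in the gas phase that comes to 41.0 kcal/mol.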